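`COC(=O)C[NH2+:7][BH3-:8].c1csc([CH:6]=[O:2])c1`

The bonds H7-O2 and H8-C6 have to form, and the bonds H7-N7 and B8-H8 have to break, in the reaction `COC(=O)C[NH2+:7][BH3-:8].c1csc([CH:6]=[O:2])c1>>COC(=O)C[NH:7][BH2:8].c1csc([CH2:6][OH:2])c1`. The step drawn here, read from left to right, is a transfer of two hydrogens from an amine borane to a carbonyl group. The amine borane `[BH3-:8][NH2+:7]CC(=O)OC` has N7 bonded to B8, with a formal positive charge on N7 and a formal negative charge on B8. N7 carries two hydrogens, H7 among them, and a methylene group bonded to the carbonyl carbon of a methyl ester; B8 carries three hydrogens, H8 among them. The aldehyde `[O:2]=[CH:6]c1cccs1` has C6 double-bonded to O2. C6 also bears one hydrogen and is attached to a thiophene, a five-membered ring with one sulfur atom, at the ring carbon next to sulfur. H8 passes from B8 to C6, and H7 passes from N7 to O2. C6-O2 drops to a single bond. In the alcohol `[OH:2][CH2:6]c1cccs1`, C6 bears two hydrogens and O2 bears the former H7. In `[BH2:8][NH:7]CC(=O)OC`, N7 bears one hydrogen, B8 bears two, and neither atom carries a formal charge. A solvent model enters by single points alone, on the geometries optimised in the gas phase; a barrier is counted from the separated molecules; all barriers rest on electronic energies from B3LYP-D3(BJ)/def2-SVP. This step's barrier stands at 2.4 kcal/mol in the gas phase and at 7.2 kcal/mol in a conductor-like polarizable continuum model of toluene, and the shift is +4.8 kcal/mol. With 63 steps of this class counted, the shifts centre on a median of +5.3 kcal/mol, with eight of ten inside +4.6 kcal/mol to +5.9 kcal/mol; this step does not belong to those counted and lies within that span. Should a further step of the class come up, the barrier in the gas phase plus 5.3 kcal/mol serves as the estimate of the one in the conductor-like model of toluene; the margin on that is 0.7 kcal/mol, the span's greatest distance from the median; the margin takes up the spread of the shift: how near a continuum model comes to a real solvent is another matter. On the present step 2.4 kcal/mol plus 5.3 kcal/mol comes out at 7.7 kcal/mol; the calculation in the conductor-like model of toluene gives 7.2 kcal/mol; the two lie 0.5 kcal/mol apart, inside the margin; the barrier in the gas phase, left as it is, lies 4.8 kcal/mol from the value computed in the conductor-like model of toluene.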